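Right, the structures first: `C/[CH:8]=[N+:4](/C)[O-:7].O=C1OC[CH:5]=[CH:6]1>>C[C@@H:8]1[N:4](C)[O:7][C@@H:6]2C(=O)OC[C@H:5]12`.

I read the left side atom by atom. C8 carries a methyl group and one hydrogen, and it is double-bonded to N4. N4 has the positive charge and a methyl group of its own. O7 sits on N4 and has the negative charge. So C8, N4 and O7 form a chain of three atoms, and C8 and O7 are its two ends.

Now the partner. C5 and C6 are the two alkene carbons of a five-membered ring, and each carries one hydrogen. C6 stands next to the carbonyl carbon of the ester group. C5 stands next to the ring's methylene, which leads to the ring oxygen.

The step drawn here, read from left to right, is a 1,3-dipolar cycloaddition of a nitrone to an alkene.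

I check the labels on the right side. Two bonds form: C8-C5 and O7-C6. C8-N4 and C5-C6 each drop to a single bond. The product holds a new five-membered ring of C8, N4, O7, C6 and C5, and this ring shares C5-C6 with the ring of the ester group. N4 and O7 end up with zero formal charge. The drawn product fixes a configuration at C8, C5 and C6. The transition state is exo, with the rest of the ring that holds C5 and C6 pointing away from N4.

I need two conventions now. By bond order is meant the Wiberg bond order in the IAO basis, by charge the IAO charge. Unless something else is named, barriers are counted from the complex of the two partners and given in electronic energy, in the gas phase, at B3LYP-D3(BJ)/def2-SVP.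

I take C8-C5 and O7-C6 as my two gauges, and I start at the reactant end. 4% into the stretch of the path in which the bonds change, the electronic energy at B3LYP-D3(BJ)/def2-SVP in the gas phase stands at 5.2 kcal/mol above the complex of the two partners; C8-C5 is 2.76 Å long (bond order 0.06), O7-C6 is 2.52 Å long (0.06).

Where does the transition state lie? The transition state comes at 51% of the stretch of the path in which the bonds change.

How far have the forming bonds come there? At the transition state the two forming bonds stand, on average, at 42% of their change in bond order; under 40% counts as early and over 60% as late, so it is central; the per cent of the stretch measures something else, the place on the way.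

The path has a single stage.

I go back to C8-C5 and O7-C6. 50% into the stretch of the path in which the bonds change, the electronic energy at B3LYP-D3(BJ)/def2-SVP in the gas phase stands at 16.8 kcal/mol above the complex of the two partners; C8-C5 is 2.13 Å long (bond order 0.43), O7-C6 is 2.12 Å long (0.34).

The path goes on beyond the point at 50% of that stretch: the energy there is still 31.4 kcal/mol above the minimum at the product end of the path. Between its two ends the path carries a -14.6 kcal/mol reaction energy at B3LYP-D3(BJ)/def2-SVP in the gas phase, in electronic energy, between the minima at the two ends of the path.

How high is the barrier? The step carries a 16.8 kcal/mol barrier at B3LYP-D3(BJ)/def2-SVP in the gas phase, in electronic energy, above the complex of the two partners. Beside it stands a 20.9 kcal/mol barrier at ωB97M-V/def2-TZVP//B3LYP-D3(BJ)/def2-SVP in the gas phase, in electronic energy, above the complex of the two partners.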